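`CC(=O)c1ccc([C-:2]([CH:9]=[CH2:7])[N+:8](C)=[CH2:4])cc1>>CC(=O)c1ccc([C:2]2=[CH:9][CH2:7][CH2:4][N:8]2C)cc1`

`C[N+:8]([C-:2](c1ccccc1F)[CH:9]=[CH2:7])=[CH2:4]>>C[N:8]1[C:2](c2ccccc2F)=[CH:9][CH2:7][CH2:4]1`

The two reactions drawn here belong to one class: read from left to right, each is a 1,5-electrocyclisation of a C-vinyl azomethine ylide.

Both reactions share one reacting skeleton. N8 carries a methyl group, is bonded to C2, and is joined through a double bond to a methylene end, C4. C2 bears a vinyl group, made up of C9 and its terminal methylene C7. The formal positive charge stands on N8 and the formal negative charge on C2, and each reactant is neutral overall. In both reactions, the two methylene ends join: C4-C7 forms. N8-C4 drops to a single bond, C9-C7 drops to a single bond, and C2-C9 rises to a double bond. No bond breaks as drawn. Each product is uncharged and holds a five-membered ring with one nitrogen atom, which keeps the methyl group; the aryl group stands on the neighbouring ring carbon.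

That aryl group on C2 is the one thing that differs. In the 4-acetylphenyl member, the ring carbon opposite the point of attachment bears an acetyl group. In the 2-fluorophenyl member, the ring carbon next to the point of attachment bears a fluorine atom. C2 lies on neither end of the new bond: C9 stands between it and C7, and N8 stands between it and C4.

A gap is called only where it is larger than 1.0 kcal/mol; the zero of both barriers is the reactant at its lowest located minimum; the energies at both levels rest on the geometries optimised at B3LYP-D3(BJ)/def2-SVP; every barrier below is an electronic energy in the gas phase.

At B3LYP-D3(BJ)/def2-SVP one finds a barrier of 11.2 kcal/mol for the 4-acetylphenyl member and of 12.0 kcal/mol for the 2-fluorophenyl member, a gap of 0.8 kcal/mol: too close to call.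

At ωB97M-V/def2-TZVP, the 4-acetylphenyl member has a barrier of 9.3 kcal/mol and the 2-fluorophenyl member one of 10.6 kcal/mol; between the two lies a gap of 1.3 kcal/mol, the 4-acetylphenyl member being the lower.

The barriers move by -1.9 kcal/mol for the 4-acetylphenyl member and by -1.4 kcal/mol for the 2-fluorophenyl member between B3LYP-D3(BJ)/def2-SVP and ωB97M-V/def2-TZVP; with its sign, as the 2-fluorophenyl member's barrier less the 4-acetylphenyl member's, the gap reads +0.8 kcal/mol and then +1.3 kcal/mol: a move of 0.5 kcal/mol.

With 123 pairs of 79 reactions of this class counted, a barrier's move has a median size of 0.8 kcal/mol, a gap's move one of 0.3 kcal/mol, and eight of ten gaps move by no more than 1.1 kcal/mol; among the 61 pairs with a called gap at B3LYP-D3(BJ)/def2-SVP the order is the same at ωB97M-V/def2-TZVP for 50, the other way round for none and too close to call for 11; this pair is one of those counted.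

Should a further pair of this class come up, take the gap at B3LYP-D3(BJ)/def2-SVP as the estimate of the gap at ωB97M-V/def2-TZVP, usually to within 1.1 kcal/mol; a barrier by itself moves by 0.8 kcal/mol in the median, at least twice as far as a gap (0.3 kcal/mol); the 1.1 kcal/mol comes from the spread of the gaps' moves and says nothing of the error of either level.

Worked on this pair: a move of 0.5 kcal/mol, within the allowance of 1.1 kcal/mol; too close to call at B3LYP-D3(BJ)/def2-SVP, the pair's order is called at ωB97M-V/def2-TZVP: the 4-acetylphenyl member has the lower barrier.

How often such an estimate holds was counted on some computed cases of the class; for further cases it may hold less often.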